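Question: for the addition of `N#CC[N:6]=[N+:1]=[N-:2]` to `[CH2:9]=[CH:8]C(N)=O`, how high is the barrier at each of the levels applied to one set of optimised structures, and what shift does each level bring against the level of the geometry?

At the saddle point the reacting atoms N6, N1, N2, C9 and C8 form a ring of five atoms, and every bond that changes lies in this ring. The labelled reaction is `N#CC[N:6]=[N+:1]=[N-:2].NC(=O)[CH:8]=[CH2:9]>>N#CC[N:6]1[N:1]=[N:2][CH2:9][C@H:8]1C(N)=O`. In the azide `N#CC[N:6]=[N+:1]=[N-:2]`, N6 carries the cyanomethyl group and N2 is the terminal nitrogen with the formal negative charge. In the alkene `NC(=O)[CH:8]=[CH2:9]`, C8 carries the amide group and C9 is the methylene end. Two bonds form: N6-C8 is a new bond, and N2-C9 is a new bond as well. C8-C9 drops to a single bond, and so does N6-N1. The substituted nitrogen thus ends up next to the carbon that bears the amide group, as drawn in the product `N#CC[N:6]1[N:1]=[N:2][CH2:9][C@H:8]1C(N)=O`. At the optimised saddle point, the amide carbonyl group is s-trans to the reacting C8-C9 double bond.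

The saddle point and the minima on both sides were optimised once, and every further level is a single point on those structures. How high is the barrier at the level of the geometry? What does each further level give for it, and for the reaction energy? Before any energy, the convention: the level is B3LYP-D3(BJ)/def2-SVP in the gas phase and the energies are given in electronic energy, unless something else is named; a barrier is counted from the separated molecules.

For the barriers, with the saddle point and the minima on both sides kept as optimised at B3LYP-D3(BJ)/def2-SVP, the barrier in electronic energy above the separated molecules in the gas phase comes to 8.6 kcal/mol at B3LYP-D3(BJ)/def2-SVP, 7.2 kcal/mol at B3LYP-D3(BJ)/6-31G(d), 13.0 kcal/mol at B3LYP-D3(BJ)/def2-TZVP, 8.6 kcal/mol at PBE0-D3(BJ)/def2-SVP, 15.3 kcal/mol at ωB97M-V/def2-TZVP and 13.1 kcal/mol at ωB97X-D/def2-SVP.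

Now the reaction energies, in the same order of levels. The optimisation level yields a reaction energy in electronic energy between the separate, relaxed molecules of the two sides at B3LYP-D3(BJ)/def2-SVP in the gas phase that comes to -30.9 kcal/mol. Next stands a reaction energy in electronic energy between the separate, relaxed molecules of the two sides at B3LYP-D3(BJ)/6-31G(d)//B3LYP-D3(BJ)/def2-SVP in the gas phase that comes to -32.9 kcal/mol. The third entry is a reaction energy in electronic energy between the separate, relaxed molecules of the two sides at B3LYP-D3(BJ)/def2-TZVP//B3LYP-D3(BJ)/def2-SVP in the gas phase that comes to -24.4 kcal/mol. Then comes a reaction energy in electronic energy between the separate, relaxed molecules of the two sides at PBE0-D3(BJ)/def2-SVP//B3LYP-D3(BJ)/def2-SVP in the gas phase that comes to -38.7 kcal/mol. After it stands a reaction energy in electronic energy between the separate, relaxed molecules of the two sides at ωB97M-V/def2-TZVP//B3LYP-D3(BJ)/def2-SVP in the gas phase that comes to -33.7 kcal/mol. The series closes with a reaction energy in electronic energy between the separate, relaxed molecules of the two sides at ωB97X-D/def2-SVP//B3LYP-D3(BJ)/def2-SVP in the gas phase that comes to -37.7 kcal/mol.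

What remains is the shift of the barrier for each single-point level, again in this order. Set against B3LYP-D3(BJ)/def2-SVP, B3LYP-D3(BJ)/6-31G(d)//B3LYP-D3(BJ)/def2-SVP lowers the barrier, counted from the separated molecules, by 1.4 kcal/mol, both in electronic energy in the gas phase. Set against B3LYP-D3(BJ)/def2-SVP, B3LYP-D3(BJ)/def2-TZVP//B3LYP-D3(BJ)/def2-SVP raises the barrier, counted from the separated molecules, by 4.4 kcal/mol, both in electronic energy in the gas phase. Set against B3LYP-D3(BJ)/def2-SVP, PBE0-D3(BJ)/def2-SVP//B3LYP-D3(BJ)/def2-SVP moves the barrier, counted from the separated molecules, by 0.0 kcal/mol, which counts as about the same, both in electronic energy in the gas phase. Set against B3LYP-D3(BJ)/def2-SVP, ωB97M-V/def2-TZVP//B3LYP-D3(BJ)/def2-SVP raises the barrier, counted from the separated molecules, by 6.7 kcal/mol, both in electronic energy in the gas phase. Set against B3LYP-D3(BJ)/def2-SVP, ωB97X-D/def2-SVP//B3LYP-D3(BJ)/def2-SVP raises the barrier, counted from the separated molecules, by 4.5 kcal/mol, both in electronic energy in the gas phase.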